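The forecaster saw the drawn structures and the bonds that change, and it saw no number of the calculation. The reaction as drawn is `CCC[n:3]1[n:7][c:1](-c2ccccc2)[o:4][c:6]1=O>>CCC[N-:3][N+:7]#[C:1]c1ccccc1.O=[C:6]=[O:4]`. On the left stands a five-membered ring of N3, N7, C1, O4 and C6, with a propyl group on N3, a phenyl group on C1 and a carbonyl oxygen on C6. On the right stand two separate molecules. One holds C6, O4 and the carbonyl oxygen in a linear carbon dioxide unit. The other keeps the chain N3, N7, C1, with a formal negative charge on N3, a formal positive charge on N7, and N7 and C1 drawn triply bonded. The two ring bonds C1-O4 and N3-C6 break, and the ring comes apart into these two pieces. As drawn, from left to right, this step is a loss of carbon dioxide from a 1,3,4-oxadiazol-2(3H)-one to a nitrile imine.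

The forecaster reasoned that the step would pass through a single transition state in which both ring bonds would stretch. It reasoned that N3-C6 would be the stronger bond, since the nitrogen lone pair should be delocalized into the carbonyl group. The forecaster expected N3-C6 to lag for that reason. The forecaster thought that C1-O4 would be an ordinary carbon-oxygen bond of the ester type, and that its cleavage would be pushed by the drive of N7 and C1 toward a triple bond. The forecaster concluded that this bond should stretch further at the transition state. The phenyl group on C1 should stabilize the developing dipole by conjugation and should lower the barrier. The propyl group on N3 was mistakenly thought to help the nitrogen accommodate its negative charge, though an alkyl group is a weak electron donor, not an acceptor. Generating a nitrile imine should still cost a good deal of energy, even with carbon dioxide as a very stable fragment. The forecaster inferred a single figure for the barrier from these considerations. It guessed one length for C1-O4 and one for N3-C6 at the transition state. The forecaster judged that those two lengths would put the saddle point roughly midway along the path, and that it would be best called central.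

The height of the climb is the first matter to settle. Energies are given in electronic energy at PBE0-D3(BJ)/def2-TZVP//B3LYP-D3(BJ)/def2-SVP in the gas phase, unless something else is named, and a barrier is counted from the minimum at the reactant end of the path. The calculation gives a barrier in electronic energy above the minimum at the reactant end of the path at PBE0-D3(BJ)/def2-TZVP//B3LYP-D3(BJ)/def2-SVP in the gas phase that comes to 58.9 kcal/mol. The blind forecast of 38.0 kcal/mol for the barrier in electronic energy above the minimum at the reactant end of the path at PBE0-D3(BJ)/def2-TZVP//B3LYP-D3(BJ)/def2-SVP in the gas phase was 20.9 kcal/mol too low. For the step as a whole, the computed profile has a 48.0 kcal/mol reaction energy in electronic energy between the minima at the two ends of the path at PBE0-D3(BJ)/def2-TZVP//B3LYP-D3(BJ)/def2-SVP in the gas phase.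

The geometry of the saddle point comes next, beginning with the ring bond to oxygen. The optimised structures give C1-O4 measuring 1.36 Å at the reactant end of the path and C1-O4 measuring 2.48 Å at the transition state. The forecast of 2.00 Å for C1-O4 was 0.48 Å too short. The ring bond between nitrogen and carbon starts from N3-C6 measuring 1.37 Å at the reactant end of the path and arrives at N3-C6 measuring 1.66 Å at the transition state. The forecast of 1.78 Å for N3-C6 was 0.12 Å too long, which counts as a hit.

There remains the look of the transition state. The bond orders are of Wiberg's kind, in the IAO basis and the charges are IAO charges, at B3LYP-D3(BJ)/def2-SVP. The saddle point carries a C1-O4 bond order of 0.11 at the transition state and an N3-C6 bond order of 0.63. Within the two departing fragments, the same structure has a C1-N7 bond order of 2.22, a C6-O4 bond order of 1.58 and an N7-N3 bond order of 1.25. Charge shifts along the path as well, with O4 with a charge of -0.31 e at the reactant end of the path set against O4 with a charge of -0.53 e at the transition state. C1-O4 stands at 90% of its change in bond order, and N3-C6 stands at 47% of its change in bond order. On average the two breaking bonds stand at 68% of their change in bond order. The path runs in one stage. At the transition state, C1-O4 is further along than N3-C6, with a synchronicity of 0.68 at the transition state. On the position of the saddle point, the blind forecast that the transition state would be central does not hold: the saddle point is late.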